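Notes to self on the amidine shift in `[H]/N=[C:8](\N)[c:9]1[cH:6]c(C)[cH:2][nH:1]1`, going to `[H]/N=[C:8](\N)[N@H+:1]1[CH:2]=C(C)[CH:6]=[C-:9]1`.

Read the drawing before anything else. C9 is a ring carbon of the pyrrole, and it carries the amidine carbon C8. C8 itself bears an imine nitrogen and an amino group. N1 is the ring nitrogen next to C9 and it has a hydrogen. On its other side N1 is joined to C2, and C9 is joined to C6; the ring carbon between C2 and C6 carries the methyl group. In the product, C8 sits on N1. N1 keeps its hydrogen and is drawn with a positive charge, while C9 has no substituent left and is drawn with a negative charge. So N1-C8 forms and C9-C8 breaks. N1, C9 and C8 are the three atoms of the ring at the transition state.

What would one expect without any numbers? The forecaster reasoned that the reactant is a comfortable conjugated arrangement and that the product pays for separated charges on neighbouring atoms. It reasoned that the bare carbanion at C9 gets no help from the amidine group. The product should therefore lie high above the reactant, and the transition state was expected to be late. The forecaster thought that the cost is felt mainly as C9-C8 lengthens and that N1 can take the new bond only once its lone pair is committed. It therefore expected C9-C8 to change before N1-C8. The forecaster pictured one migration over one bridged saddle, so the path should run in one stage. The barrier was expected to exceed the energy of reaction.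

Two conventions before walking the path. For energies, unless something else is named, an energy here is an electronic energy at B3LYP-D3(BJ)/def2-SVP in the gas phase, and a barrier is counted from the minimum at the reactant end of the path. For bonding, the bond orders are of Wiberg's kind, in the IAO basis.

Start where C8 hangs between its two partners: at 52% of the stretch of the path in which the bonds change the electronic energy at B3LYP-D3(BJ)/def2-SVP in the gas phase is 95.5 kcal/mol above the minimum at the reactant end of the path, with N1-C8 at 1.85 Å (bond order 0.28), C9-C8 at 1.85 Å (0.63). Next, look for the top of the path: the transition state comes at 70% of the stretch of the path in which the bonds change. Just past it, check both contacts of C8 again: at 74% of the stretch of the path in which the bonds change the electronic energy at B3LYP-D3(BJ)/def2-SVP in the gas phase is 103.6 kcal/mol above the minimum at the reactant end of the path, with N1-C8 at 1.66 Å (bond order 0.63), C9-C8 at 2.02 Å (0.30).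

How high is the climb? The calculation gives a barrier of 103.9 kcal/mol in electronic energy above the minimum at the reactant end of the path at B3LYP-D3(BJ)/def2-SVP in the gas phase. On the same geometries the calculation gives a barrier of 101.1 kcal/mol in electronic energy above the minimum at the reactant end of the path at ωB97M-V/def2-TZVP//B3LYP-D3(BJ)/def2-SVP in the gas phase. On the height: the blind forecast of 68.0 kcal/mol for the barrier in electronic energy above the minimum at the reactant end of the path at B3LYP-D3(BJ)/def2-SVP in the gas phase came out 35.9 kcal/mol too low.

Where do the two bonds cross their midpoints? The calculation finds that C9-C8 is half changed at 59% of the stretch of the path in which the bonds change, and that N1-C8 is half changed at 62% of that stretch. On the sequence: the blind forecast that C9-C8 would change before N1-C8 along the path stays open: the calculation does not settle it.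

On the position of the saddle: the forecast that the transition state would be late holds: judged by how far the bond changes have come, the transition state is late.

On the shape of the path: the forecast that the path would run in one stage holds: the path runs in one stage.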